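Four amino groups, one methyl group and a single hydrogen sit on the reacting carbons, and that is the whole step as drawn: `C/[C:2](N)=[CH:3]/[C:4](N)=[C:5](N)N>>C[C:2]1(N)[C:5](N)(N)[C:4](N)=[CH:3]1`. The class of this step gathers steps that start from one molecule, drawn from a public data set and recomputed alike, in each of which, as here, a carbon-carbon bond forms, a carbon-carbon single bond becomes a double bond and two carbon-carbon double bonds become single bonds. In the steps of one class the same bonds change and the same ones share an atom; the members have at most 10 non-hydrogen atoms.

Reactant: an open chain of five carbons, a conjugated diene with double bonds C2-C3 and C5-C4 joined through the single bond C4-C3. The chain starts at a methyl group on C2, which also bears one amino group. C3 bears the only hydrogen on the diene carbons. C4 bears one amino group and the chain end C5 bears two, so both ends of the diene, C2 and C5, carry no hydrogen. Those two ends are the atoms that link up: C5-C2 forms. C5-C4 drops to a single bond, C2-C3 drops to a single bond, and C4-C3 rises to a double bond. New in the product is a four-membered carbon ring, in which C2 is a ring carbon with a methyl and an amino group, C5 a ring carbon with two amino groups, and C3 and C4 the two ends of the ring's one double bond.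

Counted from the minimum at the reactant end of the path: electronic energies, gas phase, geometries from B3LYP-D3(BJ)/def2-SVP throughout. This step's barrier reads 51.1 kcal/mol at M06-2X/def2-TZVP and 50.1 kcal/mol at ωB97M-V/def2-TZVP, a move by -1.0 kcal/mol. Among the 388 steps of its class computed alike the median move is -1.5 kcal/mol; between -1.9 kcal/mol and -1.1 kcal/mol lie eight of ten: this step lies over the upper end of that span. For a next step of this class computed alike: add the class's median to the barrier at M06-2X/def2-TZVP and allow for 0.4 kcal/mol: in eight of ten or more of these steps the sum lay that near the barrier at ωB97M-V/def2-TZVP. For this step the sum of 51.1 kcal/mol and the median is 49.6 kcal/mol; the barrier at ωB97M-V/def2-TZVP is 50.1 kcal/mol, 0.5 kcal/mol away, outside the allowance; without the median the distance is 1.0 kcal/mol. The 388 steps counted include this step.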